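Before any number is trusted, it pays to see what the drawings alone settle. The azide `FC(F)(F)c1ccc([N:9]=[N+:3]=[N-:8])cc1` carries its three nitrogens in a row. N9 is bonded to a benzene ring that bears a trifluoromethyl group at the opposite position, N3 in the middle has the formal positive charge, and the terminal N8 has the formal negative charge. The alkyne `C[C:5]#[CH:6]` is propyne: C5 carries the methyl group, C6 carries only a hydrogen. The product `C[c:5]1[n:9](-c2ccc(C(F)(F)F)cc2)[n:3][n:8][cH:6]1` is a ring of five atoms in which the aryl group on N9 and the methyl group on C5 stand on neighbouring atoms.

What has to happen is then plain. N9-C5 forms and N8-C6 forms, and these two new bonds close the ring. The triple bond C5-C6 gives up bond order, and so do N9-N3 and N3-N8 within the azide. At the transition state the reacting atoms form a ring of five atoms.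

What stays open? Where on the path does the transition state lie? How far apart are the atoms of the two new bonds there? How high is the climb? Does the change come in one stage or in several? None of this is to be read off a drawing, and each needs its own number.

Two conventions come first. For the bonds, charges are IAO charges and bond orders are Wiberg bond orders in the IAO basis. For the energies, what follows is electronic energy at B3LYP-D3(BJ)/def2-SVP in the gas phase wherever nothing else is named, with each barrier counted from the complex of the two partners.

Begin on the reactant side of the path and look at the two gaps between azide and alkyne, the one from N9 to the methyl-bearing carbon and the one from N8 to the carbon with the hydrogen. The calculation finds that at 25% of the stretch of the path in which the bonds change the electronic energy at B3LYP-D3(BJ)/def2-SVP in the gas phase is 20.0 kcal/mol above the complex of the two partners, with N9-C5 at 2.34 Å (bond order 0.20), N8-C6 at 2.11 Å (0.30).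

Is the saddle point still to come, and where? In the computed path the transition state comes at 29% of the stretch of the path in which the bonds change. By the measure of the bonds, judged by how far the bond changes have come, the transition state is early.

How high is that point? The top of the path corresponds to a barrier in electronic energy above the complex of the two partners at B3LYP-D3(BJ)/def2-SVP in the gas phase that comes to 20.2 kcal/mol. A sceptic asks for a second opinion on the same geometry, and the second level returns a barrier in electronic energy above the complex of the two partners at ωB97M-V/def2-TZVP//B3LYP-D3(BJ)/def2-SVP in the gas phase that comes to 25.2 kcal/mol.

Does anything interrupt the way to the product? As for the form of the path, along the path the bonds change in one stage.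

When does each new bond pass the middle of its own change? For one of them N8-C6 reaches half of its change at 46% of the stretch of the path in which the bonds change. For the other N9-C5 reaches half of its change at 60% of that stretch.

What remains is a look at the product side, again at the same two distances and at the energy beside them. There the ring is closing, and at 76% of the stretch of the path in which the bonds change the electronic energy at B3LYP-D3(BJ)/def2-SVP in the gas phase is 19.8 kcal/mol below the complex of the two partners, with N9-C5 at 1.82 Å (bond order 0.84), N8-C6 at 1.46 Å (1.12).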